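A: The moving part in each drawing is a single bond joining two rings, and everything here starts at that bond. The step, each time, is the passage of two linked aromatic rings through one plane.

B: Where do the structures and energies come from?

A: Both energies and geometries were obtained with OrbMol v2, which is a neural network potential. Now the first structure: `[c:3]1(-[c:7]2[cH:4]cc(c(Cl)[c:1]2[Cl:8])OCC(O)=O)[n:2]sc2[c:9]1[cH:5]ccc2`, molecule A. A benzene ring carrying two chlorines and an acetic acid group tied through an ether oxygen is bonded through C7 to C3 of an isothiazole fused to a benzo ring.

B: And the second is `c1ccc(-n2c(c(-c3nc([n:18][c:13]4c3c(C)[n:12][n:11]4-[c:10]3[c:17](ccc[cH:15]3)[Cl:16])N)c(C)n2)Cl)cc1`, molecule B. A chlorophenyl ring is bonded through C10 to N11 of a pyrazole fused to a pyrimidine. That pyrimidine carries an amino group and a second pyrazole, which bears methyl, phenyl and chlorine.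

A: In each one the axis leaves a benzene ring and enters the azole half of a fused pair of rings. The difference lies in the axis atoms: C3-C7 joins carbon to carbon, whereas N11-C10 joins nitrogen to carbon.

B: Now the atoms flanking each axis. Next to the axis of molecule A, C1 bears a chlorine, C4 bears a hydrogen, C9 belongs to a fused ring and N2 is bare. Of the four atoms beside the axis of molecule B, C17 bears a chlorine, C15 bears a hydrogen, C13 belongs to a fused ring and N12 is bare.

A: The same four kinds of neighbour appear in each drawing, and the route pairs them up. At the top of the barrier C9 of molecule A faces C4 and N2 faces C1, and going through the plane brings C13 of molecule B past C15 and N12 past C17. A single transition state was found per molecule, and more may exist.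

B: Take molecule A along that route. At the top of the barrier the angle between the two ring planes of molecule A comes to 0°; it is about 65° in the starting form and about 70° in the final form. At the top of the barrier the torsion angle C9-C3-C7-C1 of molecule A comes to 180°.

A: Molecule B follows the same course. The twist about N11-C10 of molecule B goes from about 60° in the starting form to 1° at the top of the barrier and to about 65° in the final form. The torsion angle C13-N11-C10-C17 of molecule B measures 179° at the top of the barrier.

B: The contacts come next. H5 sits on the benzo carbon bonded to C9. At the top of the barrier, where C9 of molecule A meets C4, H5···H4 is down to 1.68 Å. Where N2 of molecule A passes C1, N2···Cl8 closes to 2.81 Å at the top of the barrier.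

A: In the other drawing, N18 is the pyrimidine nitrogen bonded to C13. At the top of the barrier, where C13 of molecule B meets C15, N18···H15 is down to 2.11 Å. Where N12 of molecule B passes C17, the nearest approach is N12···Cl16 at 2.85 Å.

B: The axes and their angles remain. C3-C7 of molecule A reads 1.49 Å at the top of the barrier, against 1.48 Å in the starting form and 1.48 Å in the final form, and the angle C9-C3-C7 of molecule A moves from 125° through 128° at the top of the barrier to 123°.

A: N11-C10 of molecule B goes from 1.41 Å in the starting form to 1.42 Å at the top of the barrier and to 1.41 Å in the final form, and the angle N11-C10-C15 of molecule B moves from 119° through 118° at the top of the barrier to 119°.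

B: Which reference stands behind the energies?

A: The potential was trained to match ωB97M-V in def2-TZVPD.

B: And what does each passage cost?

A: Gas-phase electronic energy is meant, measured from the first minimum. The profiles give an 11.3 kcal/mol barrier for molecule A and a 6.1 kcal/mol barrier for molecule B.

B: A single starting conformer stands behind each barrier.

A: The step of molecule A ends 1.2 kcal/mol above its start, which leaves 10.1 kcal/mol for the reverse step of molecule A. The end of molecule B lies at 0.1 kcal/mol against the start, which counts as level.

B: Set the two profiles side by side.

A: Molecule B passes over a barrier 5.2 kcal/mol lower than that of molecule A.

B: Look again at the drawings: a benzo ring with a sulfur bonded to N2 in one, a pyrimidine with an amino group and a substituted pyrazole in the other. These are different molecules, so a gap in barrier need not come from the axis alone.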